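Start with the groups sitting at the reacting atoms in `C[Se@@:6]([CH2:8][C:7](c1ccncc1)=[CH2:5])=[O:1]>>C[Se:6][O:1][CH2:5][C:7](c1ccncc1)=[CH2:8]`. As drawn, from left to right, this step is a [2,3]-sigmatropic rearrangement of an allylic sulfoxide or selenoxide (the Mislow-Evans type). One molecule goes in and one comes out, with the same atoms on both sides of the arrow. The reactant `[CH2:5]=[C:7]([CH2:8][Se@:6](C)=[O:1])c1ccncc1` has a single selenium, Se6, with three things on it: a methyl group, the oxygen O1 drawn with a double bond, and the methylene carbon C8. Se6 is drawn with a defined configuration. C8 is joined to C7, an alkene carbon that carries a pyridine ring, attached through the ring carbon opposite the ring nitrogen. The other end of that alkene is C5, a terminal methylene carbon with two hydrogens on it. Along the chain, Se6, C8 and C7 stand between O1 and C5. The methyl group on selenium and the pyridine ring, a ring of six atoms, are drawn the same on both sides of the arrow.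

At the saddle point, the reacting atoms O1, Se6, C8, C7 and C5 form a ring of five atoms. One bond forms, C5-O1, and one bond breaks, C8-Se6. The Se6-O1 bond drops to a single bond. C5-C7 also drops to a single bond, and C7-C8 rises to a double bond. In the product `[CH2:8]=[C:7]([CH2:5][O:1][Se:6]C)c1ccncc1`, the oxygen now links selenium to carbon, C5 is a methylene carbon bearing that oxygen, and C8 is the new terminal methylene of the alkene. Selenium now carries just its methyl group and O1.

Both barriers count from the reactant at its lowest located minimum, at B3LYP-D3(BJ)/def2-SVP in the gas phase, with geometries and harmonic frequencies of that level; in this class one molecule passes through the saddle point. Zero-point energy is what a molecule's vibrations keep at absolute zero; a barrier takes in its change from starting point to saddle point. A correction of -0.6 kcal/mol leads from 10.0 kcal/mol in electronic energy to 9.4 kcal/mol with zero-point energy. In the 114 reactions counted for this class the median correction is -0.7 kcal/mol, four in five from -1.0 kcal/mol to -0.5 kcal/mol. A margin of 0.3 kcal/mol around the electronic barrier less 0.7 kcal/mol took in at least four in five of these reactions: keep it for a further reaction. Here: 9.3 kcal/mol with the median correction, 9.4 kcal/mol by the calculation: 0.1 kcal/mol apart, inside the margin.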